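In `C[CH:9]=[N+:7]=[N-:1].CCC[C:5]1=[CH:3]CCC1>>CCC[C@:5]12CCC[C@H:3]1[C@H:9](C)[N:7]=[N:1]2`, C9 of the diazo compound carries a methyl group and a hydrogen, and it is double-bonded to N7, which is joined to the terminal N1. On the alkene, C5 bears a propyl group and C3 bears a hydrogen, and both atoms belong to a five-membered carbon ring. The step drawn here, read from left to right, is a 1,3-dipolar cycloaddition of a diazo compound to an alkene. C9-C3 and N1-C5 form, C3-C5 drops to a single bond, and C9-N7 drops to a single bond. The new ring holds C5, C3, C9, N7 and N1, and it shares C3-C5 with the carbon ring, so the product is bicyclic.

The forecaster reasoned that a diazo compound would act as a nucleophilic partner and react best with an electron-poor alkene. The alkyl groups around C3-C5 should make this alkene electron-rich, and that pairing should raise the barrier above that of the simplest parent case. The forecaster expected a further cost from the quaternary centre forming at C5 and a small one from the methyl group on C9. Two pi bonds traded for two sigma bonds should make the step favourable, and the diazo compound's loss of charge separation should add to that. The forecaster reasoned that the new ring fusion and the quaternary centre would work against this gain, and that the energy release would be smaller than in an unsubstituted case.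

The setting, unless another is named: electronic energy, ωB97M-V/def2-TZVP//B3LYP-D3(BJ)/def2-SVP, the gas phase, with a barrier measured from the separated molecules. The calculation finds a barrier of 15.1 kcal/mol above the separated molecules, in electronic energy at ωB97M-V/def2-TZVP//B3LYP-D3(BJ)/def2-SVP in the gas phase. The blind forecast of 24.0 kcal/mol for the barrier in electronic energy above the separated molecules at ωB97M-V/def2-TZVP//B3LYP-D3(BJ)/def2-SVP in the gas phase came out 8.9 kcal/mol too high. Zero-point energy is the next term, and the saddle point then shows a barrier of 16.5 kcal/mol above the separated molecules, in electronic energy with zero-point energy at ωB97M-V/def2-TZVP//B3LYP-D3(BJ)/def2-SVP in the gas phase. Enthalpy comes next, with a barrier of 15.8 kcal/mol above the separated molecules, in enthalpy at ωB97M-V/def2-TZVP//B3LYP-D3(BJ)/def2-SVP in the gas phase. Free energy follows with a barrier of 29.6 kcal/mol above the separated molecules, in free energy (harmonic, 1 atm) at ωB97M-V/def2-TZVP//B3LYP-D3(BJ)/def2-SVP in the gas phase. The treatment of low modes after Grimme places each vibration's entropy between that of a harmonic oscillator and that of a free rotor, closer to the rotor the softer the vibration, while zero-point energy and enthalpy stay harmonic. That treatment gives a barrier of 29.8 kcal/mol above the separated molecules, in free energy (low modes after Grimme, 1 atm) at ωB97M-V/def2-TZVP//B3LYP-D3(BJ)/def2-SVP in the gas phase. The standard state is the final choice, and the harmonic treatment then gives a barrier of 27.7 kcal/mol above the separated molecules, in free energy (harmonic, 1 M) at ωB97M-V/def2-TZVP//B3LYP-D3(BJ)/def2-SVP in the gas phase. The low-mode treatment gives a barrier of 27.9 kcal/mol above the separated molecules, in free energy (low modes after Grimme, 1 M) at ωB97M-V/def2-TZVP//B3LYP-D3(BJ)/def2-SVP in the gas phase.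

The step then arrives at its product. The path has a -39.7 kcal/mol reaction energy between the minima at the two ends of the path, in electronic energy at ωB97M-V/def2-TZVP//B3LYP-D3(BJ)/def2-SVP in the gas phase. The same ends show a -31.6 kcal/mol reaction energy between the minima at the two ends of the path, in electronic energy at B3LYP-D3(BJ)/def2-SVP in the gas phase. The two sides show a -44.4 kcal/mol reaction energy between the separate, relaxed molecules of the two sides, in electronic energy at ωB97M-V/def2-TZVP//B3LYP-D3(BJ)/def2-SVP in the gas phase. The blind forecast of -31.0 kcal/mol for the reaction energy in electronic energy between the separate, relaxed molecules of the two sides at ωB97M-V/def2-TZVP//B3LYP-D3(BJ)/def2-SVP in the gas phase came out 13.4 kcal/mol too high.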